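What has to be known first is what is drawn: `c1cnc2c(c(cc([c:9]2[O-:4])CN2CCCC2)Cn2nnc3c2cccc3)c1.C[CH2:7][Br:8]>>C[CH2:7][O:4][c:9]1c(CN2CCCC2)cc(Cn2nnc3ccccc23)c2c1nccc2.[Br-:8]`. In the substrate, O4 carries the formal negative charge and is bonded to C9, a ring carbon. One ring neighbour of C9 bears a methylene group linked to an amine nitrogen. That nitrogen belongs to a saturated five-membered ring. The other ring neighbour of C9 is a ring-fusion carbon, and this carbon is bonded to a ring nitrogen. In the bromoethane, C7 bears a methyl group and Br8. Between the two sides, O4-C7 forms and C7-Br8 breaks. As drawn, the step is a substitution of halide by an aryloxide.

How high is the saddle point between these two sides? Which kind of energy is being quoted, and from which zero? The convention comes before any number: the zero is the isolated molecules, with gas-phase electronic energy, where nothing else is named. The source of the geometries and energies is OrbMol v2, which is a neural network potential.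

On this footing the saddle point shows a barrier that comes to 6.0 kcal/mol above the separate molecules, in electronic energy. Is bare electronic energy all that has to be known? The vibrations have to be brought in. The treatment of low modes after Grimme gives each vibration an entropy between that of a harmonic oscillator and that of a free rotor, closer to the rotor the softer the vibration, while zero-point energy and enthalpy stay harmonic. With it the same saddle point shows a barrier that comes to 19.2 kcal/mol above the isolated molecules, in free energy (low modes treated after Grimme, 1 atm and 298 K). Put as a shift, the barrier from the separated molecules goes up by 13.2 kcal/mol when free energy replaces electronic energy. The path was followed from a single initial conformer.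

One question remains: from where else can a barrier be counted? The two partners also form a pair with each other, and that minimum needs its own number. Here the saddle point shows a barrier that comes to 18.3 kcal/mol above the complex of the two partners, in electronic energy. Counting from the partners' complex instead of the isolated molecules adds 12.3 kcal/mol to the electronic barrier. In free energy the same pair gives a barrier that comes to 19.2 kcal/mol above the complex of the two partners, in free energy. The potential approximates ωB97M-V with def2-TZVPD.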